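Two bonds have to be made in `O=C(C(F)(F)F)[C:1](CCC/[CH:4]=[CH:6]/[CH:2]=[CH2:7])=[CH2:9]>>O=C(C(F)(F)F)[C@:1]12CCC[C@@H:4]1[CH:6]=[CH:2][CH2:7][CH2:9]2`: C7-C9 forms and C4-C1 forms. What has to break? No link between two atoms is lost, so the question moves to the bonds around the new ones. C9-C1 drops to a single bond, C7-C2 drops to a single bond and C6-C4 drops to a single bond. C2-C6 rises to a double bond. C1 carries the carbonyl group with its trifluoromethyl group, and a chain of three methylene units links C1 to C4. The product `O=C(C(F)(F)F)[C@@]12CCC=C[C@H]1CCC2` holds a five-membered ring fused to a six-membered ring. The step drawn here, read from left to right, is an intramolecular Diels-Alder reaction.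

What has to be known before any number earns trust? To begin with, where the geometries come from. The saddle point and the minima on both sides were optimised at B3LYP-D3(BJ)/def2-SVP, and every other level here is a single point on those geometries. At that saddle point the two rings meet at a reacting carbon-carbon bond, the ring fusion is trans, and the carbonyl group on C1 is s-trans. How high is the barrier, then, and how much of the number belongs to the level? The level is B3LYP-D3(BJ)/def2-SVP in the gas phase and the energies are given in electronic energy, unless something else is named; a barrier is counted from the reactant at its lowest located minimum.

The shifts come up for inspection ahead of the barriers. What does a change of basis set alone do? Set against B3LYP-D3(BJ)/def2-SVP, B3LYP-D3(BJ)/6-31G(d)//B3LYP-D3(BJ)/def2-SVP moves the barrier, counted from the reactant at its lowest located minimum, by 0.1 kcal/mol, which counts as about the same, both in electronic energy in the gas phase. What happens when both parts of a level's name change? Set against B3LYP-D3(BJ)/def2-SVP, M06-2X/6-31G(d)//B3LYP-D3(BJ)/def2-SVP raises the barrier, counted from the reactant at its lowest located minimum, by 1.7 kcal/mol, both in electronic energy in the gas phase. One case remains open: what does a change in the other part of the name do, with the basis set kept? Set against B3LYP-D3(BJ)/def2-SVP, PBE0-D3(BJ)/def2-SVP//B3LYP-D3(BJ)/def2-SVP lowers the barrier, counted from the reactant at its lowest located minimum, by 2.4 kcal/mol, both in electronic energy in the gas phase.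

So what are the barriers themselves? The number to start from is a barrier in electronic energy above the reactant at its lowest located minimum at B3LYP-D3(BJ)/def2-SVP in the gas phase that comes to 20.5 kcal/mol. Next to it stands a barrier in electronic energy above the reactant at its lowest located minimum at B3LYP-D3(BJ)/6-31G(d)//B3LYP-D3(BJ)/def2-SVP in the gas phase that comes to 20.4 kcal/mol. Then comes a barrier in electronic energy above the reactant at its lowest located minimum at M06-2X/6-31G(d)//B3LYP-D3(BJ)/def2-SVP in the gas phase that comes to 22.2 kcal/mol. The fourth entry is a barrier in electronic energy above the reactant at its lowest located minimum at PBE0-D3(BJ)/def2-SVP//B3LYP-D3(BJ)/def2-SVP in the gas phase that comes to 18.1 kcal/mol.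

One question is left, at the other end of the path: what energy lies between the two sides of the step? The calculation returns a reaction energy of -26.2 kcal/mol in electronic energy between the separate, relaxed molecules of the two sides at B3LYP-D3(BJ)/def2-SVP in the gas phase. Beside it stands a reaction energy of -25.6 kcal/mol in electronic energy between the separate, relaxed molecules of the two sides at B3LYP-D3(BJ)/6-31G(d)//B3LYP-D3(BJ)/def2-SVP in the gas phase. Then comes a reaction energy of -32.9 kcal/mol in electronic energy between the separate, relaxed molecules of the two sides at M06-2X/6-31G(d)//B3LYP-D3(BJ)/def2-SVP in the gas phase. The series closes with a reaction energy of -37.4 kcal/mol in electronic energy between the separate, relaxed molecules of the two sides at PBE0-D3(BJ)/def2-SVP//B3LYP-D3(BJ)/def2-SVP in the gas phase.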